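In `c1ccc(O[C@@H]2C[C@H:2]3[CH:3]=[N:8][C@@H:6]2[N:9]=[N:5]3)cc1>>c1ccc(O[C@@H]2C[CH:2]=[CH:3][N:8]=[CH:6]2)cc1.[N:5]#[N:9]`, the bonds to break are C2-N5 and N9-C6. As drawn, from left to right, this step is a retro-Diels-Alder loss of dinitrogen from the bicyclic adduct of an azine and an alkene. No bond has to be made between atoms that start out apart.

The left side is a single molecule, `[CH:3]1=[N:8][C@@H:6]2[N:9]=[N:5][C@H:2]1C[C@H]2Oc1ccccc1`, a cage with C2 and C6 as its two bridgeheads. Three bridges of two atoms each span them. One is N5 and N9, double-bonded to each other, with N5 on C2 and N9 on C6. The second is C3 and N8, again double-bonded, with C3 on C2 and N8 on C6. The third is a pair of saturated carbons, a methylene group on C2 and a ring carbon on C6 that carries a phenoxy group through its oxygen.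

The right side is two molecules. One is `[CH:2]1=[CH:3][N:8]=[CH:6][C@H](Oc2ccccc2)C1`, a six-membered ring with N8 as its only nitrogen, and the other is `[N:5]#[N:9]`, dinitrogen built from N5 and N9. In the ring, C2-C3 rises to a double bond and C6-N8 rises to a double bond, while N8-C3 drops to a single bond. The N5-N9 link is a triple bond in the dinitrogen.

At the reacting atoms, each bridgehead carries one hydrogen, and C3 carries one as well. C2 has N5, C3 and the methylene carbon as its other neighbours. C6 has N8, N9 and the carbon bearing the phenoxy group.

Reaction energies are differences between the separate, relaxed molecules of the two sides; the comparison is of electronic energies in the gas phase; both levels are run on one set of geometries, from B3LYP-D3(BJ)/def2-SVP. This step's reaction energy is -30.6 kcal/mol at B3LYP-D3(BJ)/def2-SVP and -36.1 kcal/mol at B3LYP-D3(BJ)/def2-TZVP, a shift of -5.5 kcal/mol. Over 538 counted steps of this class, the median shift is -5.9 kcal/mol, with eight of ten between -6.4 kcal/mol and -5.3 kcal/mol; this step is among those counted and lies inside that span. For a further step of this class, take 5.9 kcal/mol off the value at B3LYP-D3(BJ)/def2-SVP, and the result estimates its reaction energy at B3LYP-D3(BJ)/def2-TZVP, usually to within 0.6 kcal/mol, as far as that span reaches from the median; the margin tells how well the one level can stand in for the other in this class, not how accurate either is. Applied to this step, the rule turns -30.6 kcal/mol into -36.5 kcal/mol (less 5.9 kcal/mol), where B3LYP-D3(BJ)/def2-TZVP gives -36.1 kcal/mol; 0.4 kcal/mol apart, inside the margin.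

How often such an estimate holds was counted on some computed cases of the class; for further cases it may hold less often.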